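`CC(C)[C:9]#[N+:3][CH2-:5].C[C:8](C)=[N:1]CC#N`

Let us begin with what stays the same in both reactions. One partner is in every case `CC(C)[C:9]#[N+:3][CH2-:5]`: an isopropyl group on C9, then N3, then a methylene end, C5. The other partner always has a double bond between C8 and N1, and C8 always carries two methyl groups. Here is the reaction as drawn for the cyanomethyl member: `CC(C)[C:9]#[N+:3][CH2-:5].C[C:8](C)=[N:1]CC#N>>CC(C)[C:9]1=[N:3][CH2:5][N:1](CC#N)[C:8]1(C)C`. What happens to the atoms? Two bonds form, C9-C8 and C5-N1, the triple bond C9-N3 drops to a double bond, and the double bond C8-N1 drops to a single bond. Look at the product `CC(C)C1=NCN(CC#N)C1(C)C` and count round the new ring: it has five members.

So what changes? One group, the group on N1. In the cyanomethyl member the partner is `C[C:8](C)=[N:1]CC#N`; in the trifluoromethyl member it is `C[C:8](C)=[N:1]C(F)(F)F`. Notice where that group sits: directly on a reacting atom, on N1, which gains a bond in the step. It is also one atom away from C8, the other reacting atom of that partner.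

That leaves you three questions. What does the swap do to the barrier? What does it do to each of the two new bonds at the transition state? And where does each reaction end?

Take the barrier, and settle the convention for it: unless something else is named, barriers are counted from the separated molecules and given in electronic energy, in the gas phase, at ωB97M-V/def2-TZVP//B3LYP-D3(BJ)/def2-SVP. In the calculation, from the trifluoromethyl member to the cyanomethyl member the barrier in electronic energy above the separated molecules at ωB97M-V/def2-TZVP//B3LYP-D3(BJ)/def2-SVP in the gas phase goes up by 4.1 kcal/mol, from -1.3 kcal/mol to 2.8 kcal/mol.

Now open up the two transition states, one bond at a time. A word on the yardstick: by bond order is meant the Wiberg bond order in the IAO basis, at B3LYP-D3(BJ)/def2-SVP. Where on the path do they stand? The calculation places them like this: the transition state is early in both members.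

Begin at the atom that carries the change. How far has the bond to N1 come? The share of its change in bond order that C5-N1 has made at the transition state of the cyanomethyl member, 21%, is larger than that at the transition state of the trifluoromethyl member, 13%. Then move one atom along, to the other new bond, and to the mean of the two: the two members are about the same in the mean share of their change in bond order that the two forming bonds have made and the share of its change in bond order that C9-C8 has made, all at the transition state. Which new bond has come further in the trifluoromethyl member? C9-C8 is further along than C5-N1 at the transition state of the trifluoromethyl member.

How evenly do the two bonds change in each member? The synchronicity at the transition state of the cyanomethyl member, 0.74, is larger than that at the transition state of the trifluoromethyl member, 0.55.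

And the end of the road? The reaction energy in electronic energy between the separate, relaxed molecules of the two sides at ωB97M-V/def2-TZVP//B3LYP-D3(BJ)/def2-SVP in the gas phase for the cyanomethyl member, -66.8 kcal/mol, is higher than that for the trifluoromethyl member, -69.1 kcal/mol.

One more comparison remains for you to set beside the barriers you met at the start. This one uses the method of the geometries: the barrier in electronic energy above the separated molecules at B3LYP-D3(BJ)/def2-SVP in the gas phase for the trifluoromethyl member, -4.4 kcal/mol, is lower than that for the cyanomethyl member, -0.7 kcal/mol.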